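`C=C/[CH:5]=[CH:1]\[CH:8]=[CH:7]/[CH2:6]c1ccc(F)cc1>>C=C[CH2:5]/[CH:1]=[CH:8]\[CH:7]=[CH:6]\c1ccc(F)cc1`

`C=C/[CH:5]=[CH:1]\[CH:8]=[CH:7]/[CH2:6]C(OC)OC>>C=C[CH2:5]/[CH:1]=[CH:8]\[CH:7]=[CH:6]\C(OC)OC`

As drawn, from left to right, either reaction is a [1,5]-sigmatropic hydrogen shift.

One group separates the two structures: the substituent on C6 is a phenyl ring with fluorine para to the bond to C6 in the 4-fluorophenyl member, and a carbon bearing two methoxy groups and one hydrogen in the dimethoxymethyl member. Everything else in the reactants is the same. Note the chain: seven carbons in a row, starting at a vinyl end, then a double bond between C5 and C1, another between C8 and C7, and C6 as the methylene at the other end. That makes each reactant a triene with its group on the saturated terminus.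

Same bond changes in both reactions: H6-C6 breaks and H6-C5 forms. Along the chain, C1-C5 drops to a single bond, C7-C8 drops to a single bond, C8-C1 rises to a double bond and C6-C7 rises to a double bond.

Position of the changed group: directly on C6, an atom that gives up H6. Its own bond to C6 neither forms nor breaks.

Products: C5 is now a methylene between the vinyl end and C1, and a diene runs through C1, C8, C7 and C6, with the group on C6.

All barriers here come from one level, B3LYP-D3(BJ)/def2-SVP, in the gas phase; the geometries come from B3LYP-D3(BJ)/def2-SVP for both kinds of energy, the harmonic frequencies from the same level; two barriers that lie 1.0 kcal/mol or less apart count as too close to call; the zero of both barriers is the reactant at its lowest located minimum; a free energy here means 298.15 K and an ideal gas at 1 atm for every molecule.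

In electronic energy the barrier is 35.9 kcal/mol for the 4-fluorophenyl member and 39.3 kcal/mol for the dimethoxymethyl member: the two lie 3.4 kcal/mol apart, and the 4-fluorophenyl member has the lower barrier.

The 4-fluorophenyl member's barrier stands at 34.6 kcal/mol and the dimethoxymethyl member's at 37.0 kcal/mol in free energy, a gap of 2.4 kcal/mol with the 4-fluorophenyl member as the lower.

The change from electronic energy to free energy moves the 4-fluorophenyl member's barrier by -1.3 kcal/mol and the dimethoxymethyl member's by -2.3 kcal/mol; the gap between the two, counted as the dimethoxymethyl member's barrier less the 4-fluorophenyl member's, changes from +3.4 kcal/mol to +2.4 kcal/mol, by 1.0 kcal/mol.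

Taking the counted pairs of the class together, 146 pairs of 105 reactions, the sizes of the moves have these medians: 1.7 kcal/mol for a barrier, 0.3 kcal/mol for a gap; for eight of ten gaps the move is 0.8 kcal/mol or less; the order that is called in electronic energy, in 58 pairs, stands in free energy in 53, is turned round in none and is too close to call in 5; this pair is among those counted.

When a further pair of the class is taken up, the gap in free energy is estimated as the gap in electronic energy, plus or minus 0.8 kcal/mol in eight cases of ten; the barriers themselves move at least twice as far: 1.7 kcal/mol in the median against 0.3 kcal/mol; the 0.8 kcal/mol comes from the spread of the gaps' moves and holds nothing of the error of the harmonic treatment.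

Worked on this pair: a move of 1.0 kcal/mol, beyond the 0.8 kcal/mol that eight of ten keep; the 4-fluorophenyl member has the lower barrier in electronic energy and in free energy alike: the order holds.

How often such an estimate holds was counted on some computed cases of the class; for further cases it may hold less often.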